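The question is how high the barrier of this step is, and what that figure depends on. On the left of `C/[C:1]([CH3:10])=[CH:9]/[CH-:6][N+:5]#[C:2]c1ccccc1F>>C[C:1](=[CH2:10])/[CH:9]=[CH:6]\[N:5]=[CH:2]\c1ccccc1F`, C2 carries a phenyl ring with fluorine at an ortho position and is triply bonded to N5, which bears the formal positive charge. C6, next to N5, bears the formal negative charge and is joined to C9. C9 is double bonded to C1, and C1 holds two methyl groups, one of them C10, which carries H10.

As drawn, from left to right, this step is a [1,6] shift of hydrogen from a methyl group, cis to the dipole on the far carbon of the vinyl group, to the nitrile carbon of a C-vinyl nitrile ylide, giving a 2-azatriene.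

The drawn structures show what must change: H10-C10 breaks and H10-C2 forms. C10-C1 rises to a double bond, C9-C6 rises to a double bond, C1-C9 drops to a single bond, and C2-N5 drops to a double bond. How high is the saddle point between these two ends? How far does that figure move with the kind of energy, and how far with the level of theory?

The level is ωB97M-V/def2-TZVP//B3LYP-D3(BJ)/def2-SVP in the gas phase, the energies are given in electronic energy and a barrier is counted from the reactant at its lowest located minimum, unless something else is named. For this step the calculation finds a barrier that comes to 15.3 kcal/mol above the reactant at its lowest located minimum, in electronic energy at ωB97M-V/def2-TZVP//B3LYP-D3(BJ)/def2-SVP in the gas phase.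

Now the kinds of energy, one after the other. Adding the zero-point term gives a barrier that comes to 13.2 kcal/mol above the reactant at its lowest located minimum, in electronic energy with zero-point energy at ωB97M-V/def2-TZVP//B3LYP-D3(BJ)/def2-SVP in the gas phase. Enthalpy comes next, with a barrier that comes to 12.3 kcal/mol above the reactant at its lowest located minimum, in enthalpy at ωB97M-V/def2-TZVP//B3LYP-D3(BJ)/def2-SVP in the gas phase. The harmonic treatment brings a barrier that comes to 14.9 kcal/mol above the reactant at its lowest located minimum, in free energy (harmonic, 1 atm) at ωB97M-V/def2-TZVP//B3LYP-D3(BJ)/def2-SVP in the gas phase. Handling the low modes after Grimme gives a barrier that comes to 14.3 kcal/mol above the reactant at its lowest located minimum, in free energy (low modes after Grimme, 1 atm) at ωB97M-V/def2-TZVP//B3LYP-D3(BJ)/def2-SVP in the gas phase.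

The standard state names the reference to which a free energy refers, and for a dissolved species that reference is a fixed concentration. On that scale the harmonic treatment gives a barrier that comes to 14.9 kcal/mol above the reactant at its lowest located minimum, in free energy (harmonic, 1 M) at ωB97M-V/def2-TZVP//B3LYP-D3(BJ)/def2-SVP in the gas phase. The low-mode treatment on the same scale gives a barrier that comes to 14.3 kcal/mol above the reactant at its lowest located minimum, in free energy (low modes after Grimme, 1 M) at ωB97M-V/def2-TZVP//B3LYP-D3(BJ)/def2-SVP in the gas phase.

The level of theory is the remaining question.

Level after level on the same structures (the saddle point and the minima on both sides, from B3LYP-D3(BJ)/def2-SVP), the barrier in electronic energy above the reactant at its lowest located minimum in the gas phase reads 12.3 kcal/mol at B3LYP-D3(BJ)/def2-SVP, 14.9 kcal/mol at M06-2X/6-31G(d), 12.2 kcal/mol at PBE0-D3(BJ)/def2-TZVP and 15.3 kcal/mol at ωB97M-V/def2-TZVP. Two of these levels can be held against the level of the geometry itself. In the first comparison, set against B3LYP-D3(BJ)/def2-SVP, M06-2X/6-31G(d)//B3LYP-D3(BJ)/def2-SVP raises the barrier, counted from the reactant at its lowest located minimum, by 2.6 kcal/mol; both barriers are in electronic energy in the gas phase. In the second comparison, set against B3LYP-D3(BJ)/def2-SVP, PBE0-D3(BJ)/def2-TZVP//B3LYP-D3(BJ)/def2-SVP moves the barrier, counted from the reactant at its lowest located minimum, by 0.1 kcal/mol: the two values count as about the same; both barriers are in electronic energy in the gas phase.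

Where the step leads remains to be said. The step has a reaction energy that comes to -19.7 kcal/mol between the minima at the two ends of the path, in electronic energy at B3LYP-D3(BJ)/def2-SVP in the gas phase. The step also shows a reaction energy that comes to -24.9 kcal/mol between the minima at the two ends of the path, in electronic energy at ωB97M-V/def2-TZVP//B3LYP-D3(BJ)/def2-SVP in the gas phase.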